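What has to happen to the bonds in `O=[S:1]1(=O)[CH2:7][CH:2]=[C:4](C(F)(F)F)[C@H:9]1c1ccccc1>>O=[S:1]=O.FC(F)(F)/[C:4]([CH:2]=[CH2:7])=[CH:9]\c1ccccc1`, and how high is the barrier for it?

Start with the bonds that are made and broken. C7-S1 and C9-S1 break, C7-C2 rises to a double bond, C4-C9 rises to a double bond, and C2-C4 drops to a single bond. No connection appears between atoms that were unbonded: each bond that gains order joins atoms that are already neighbours in the ring.

Now go slowly round the reactant, `O=[S:1]1(=O)[CH2:7][CH:2]=[C:4](C(F)(F)F)[C@H:9]1c1ccccc1`. It has a five-membered ring of S1, C7, C2, C4 and C9. S1 carries two oxygens by double bonds and has two further bonds, to the methylene carbon C7 and to C9. C9 bears one hydrogen and the phenyl group, and it is the stereocentre of the molecule. C4 bears the trifluoromethyl group and is joined to C2 by the one carbon-carbon double bond of the ring, and C2 bears one hydrogen.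

Take away the sulfur with its two oxygens and you have `O=S=O`, sulfur dioxide, with both sulfur-oxygen double bonds as drawn in the reactant. The four carbons remain as an open chain, running C7, C2, C4, C9. In the diene `[CH2:7]=[CH:2]/[C:4](=[CH:9]/c1ccccc1)C(F)(F)F`, C7 is a methylene end doubly bonded to C2, C4 keeps the trifluoromethyl group and is doubly bonded to C9, and C9 keeps its hydrogen and phenyl group. Count the bonds at C2 as a check: in the reactant it has a hydrogen, a single bond to C7 and a double bond to C4, and in the diene it has the same hydrogen, a double bond to C7 and a single bond to C4. In the diene C9 has three neighbours, and the stereocentre of the reactant is gone. All five bond changes belong to the same step.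

Each number in a solvent rests on single points at the gas-phase geometries, in electronic energy at B3LYP-D3(BJ)/def2-SVP, and is set against the gas phase; the barrier is counted from the minimum at the reactant end of the path; up to 0.5 kcal/mol counts as about the same. For this step the calculation finds a barrier of 18.1 kcal/mol in the gas phase. In the conductor-like model acetonitrile raises the barrier by 1.5 kcal/mol and toluene raises it by 0.8 kcal/mol. In SMD acetonitrile raises the barrier by 1.4 kcal/mol and toluene raises it by 0.4 kcal/mol: the second counts as about the same as in the gas phase. The conductor-like model and SMD lie within 0.5 kcal/mol of each other in the barrier, for each solvent. By charge is meant the IAO charge. The labelled atoms are the sulfur S1 and the carbons C7, C2, C4 and C9 as drawn, and at them C7-S1 and C9-S1 break, C7-C2 rises to a double bond, C4-C9 rises to a double bond and C2-C4 drops to a single bond. The labelled atoms bear 0.58 e less charge, whatever its sign, at the transition state than at the reactant end of the path. Take 100 steps computed alike whose labelled atoms bear over 0.10 e less charge, signs aside, at the transition state: acetonitrile in the conductor-like model lowers the barrier in 31 of them, leaves it about the same in 35 and raises it in 34; this step is among the 34 with the higher barrier; in SMD acetonitrile raises this step's barrier. B3LYP-D3(BJ)/def2-SVP puts this step's gas-phase barrier too low: on the same geometries ωB97M-V/def2-TZVP gives 31.8 kcal/mol.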